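`O=C[C:6]([O:3][CH2:7][CH:1]=[CH2:8])=[CH2:4]`

Two bonds have to change for this step to happen: C4-C8 forms and O3-C7 breaks, in the reaction `O=C[C:6]([O:3][CH2:7][CH:1]=[CH2:8])=[CH2:4]>>O=C[C:6](=[O:3])[CH2:4][CH2:8][CH:1]=[CH2:7]`. As drawn, from left to right, this step is a Claisen-type [3,3]-sigmatropic rearrangement of an allyl vinyl or allyl aryl ether, sulfide or amine.

Read the reactant atom by atom. O3 is an ether oxygen with two carbon neighbours, C6 and C7. C6 also carries the aldehyde group and is double-bonded to the terminal methylene carbon C4. C7 is a methylene carbon bonded to C1, and C1 is double-bonded to the terminal methylene carbon C8. C6 and C4 thus form the vinyl arm of the ether, and C7, C1 and C8 form its allyl arm. C4 and C8, the two carbons that have to meet, are linked through C6, O3, C7 and C1, so six atoms take part.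

The product shows what becomes of the rest. C6-O3 rises to a double bond, and C6 is now a ketone carbon beside the aldehyde group. C4-C6 drops to a single bond. C7-C1 rises to a double bond, and C7 is now the terminal methylene carbon. C1-C8 drops to a single bond, and C8 is now a methylene carbon bonded to C4 and C1. The drawings tell which atoms change partners. Energies and distances come from the calculation.

What follows is electronic energy at B3LYP-D3(BJ)/def2-SVP in the gas phase wherever nothing else is named, with each barrier counted from the minimum at the reactant end of the path. By bond order is meant the Wiberg bond order in the IAO basis, by charge the IAO charge. Look at the atom pairs C4 and C8, and O3 and C7. At 1% of the stretch of the path in which the bonds change the electronic energy at B3LYP-D3(BJ)/def2-SVP in the gas phase is 14.5 kcal/mol above the minimum at the reactant end of the path, with C4-C8 at 2.74 Å (bond order 0.03), O3-C7 at 1.49 Å (0.87).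

How high does the path climb? The calculation finds a barrier of 30.0 kcal/mol in electronic energy above the minimum at the reactant end of the path at B3LYP-D3(BJ)/def2-SVP in the gas phase. Beside it stands a barrier of 35.2 kcal/mol in electronic energy above the minimum at the reactant end of the path at ωB97M-V/def2-TZVP//B3LYP-D3(BJ)/def2-SVP in the gas phase.

Where on the path does the transition state lie? The transition state lies at 43% of the stretch of the path in which the bonds change. Judged by how far the bond changes have come at the transition state, 45% on average (under 40% early, over 60% late), the transition state is central; the per cent of the stretch says where it lies on the way, which is another measure. The ring of the six reacting atoms O3, C6, C4, C8, C1 and C7 has a boat shape at this saddle point. Along the path the bonds change in one stage.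

How do C4-C8 and O3-C7 stand once the path has passed the saddle point? At 76% of the stretch of the path in which the bonds change the electronic energy at B3LYP-D3(BJ)/def2-SVP in the gas phase is 17.3 kcal/mol above the minimum at the reactant end of the path, with C4-C8 at 1.95 Å (bond order 0.74), O3-C7 at 2.27 Å (0.10). At 76% of that stretch the path is not yet at its end: the energy there lies 32.1 kcal/mol above the minimum at the product end of the path. The step has a reaction energy in electronic energy between the minima at the two ends of the path at B3LYP-D3(BJ)/def2-SVP in the gas phase that comes to -14.8 kcal/mol.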